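`C[C:1](C)=[CH2:8].N[CH:9]=[O:2]`

Which bonds have to be made and broken between C1, C8, C9 and O2 in `C[C:1](C)=[CH2:8].N[CH:9]=[O:2]>>C[C:1]1(C)[C@@H:9](N)[O:2][CH2:8]1`, and what barrier goes with them?

The class of this step gathers steps that start from two molecules, drawn from a public data set and recomputed alike, in each of which, as here, a carbon-carbon bond forms, a carbon-oxygen bond forms, a carbon-carbon double bond becomes a single bond and a carbon-oxygen double bond becomes a single bond. Membership goes by the changing bonds and by which of them share an atom, not by what else the molecules bear; the largest member has 10 non-hydrogen atoms.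

Two bonds form, C1-C9 and C8-O2. Neither of the others breaks: C1-C8 drops to a single bond, and C9-O2 drops to a single bond. Start with the alkene, `[CH2:8]=[C:1](C)C`. Its C1 is the inner alkene carbon and carries two methyl groups, while C8 is the methylene end with its two hydrogens. The other molecule, `N[CH:9]=[O:2]`, is formamide. Its C9 is the carbonyl carbon, carrying one hydrogen and an amino group, and O2 is the carbonyl oxygen, bonded to C9 alone. At the saddle point, the reacting atoms C1, C8, C9 and O2 form a ring of four atoms.

The product, `C[C:1]1(C)[CH2:8][O:2][C@@H:9]1N`, is an oxetane, and its new ring has four members, with O2 as the one ring oxygen. C1 now has four carbon neighbours, and C9 carries O2, C1, the amino group and one hydrogen, as a stereocentre drawn with one configuration.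

Counted from the separated molecules: electronic energies, gas phase, geometries from B3LYP-D3(BJ)/def2-SVP throughout. 59.5 kcal/mol at B3LYP-D3(BJ)/def2-SVP, 62.1 kcal/mol at ωB97M-V/def2-TZVP: this step's barrier moves by +2.6 kcal/mol between the two. The 193 steps of its class computed alike show +1.0 kcal/mol in the median for that change, eight of ten between -0.5 kcal/mol and +3.1 kcal/mol: this step lies inside that span. The class's median move, +1.0 kcal/mol, is smaller than the allowance, so it is the allowance that counts; for a next step of this class computed alike, add the class's median to its barrier at B3LYP-D3(BJ)/def2-SVP and allow 2.1 kcal/mol either way for the barrier at ωB97M-V/def2-TZVP: in the class itself that held for eight of ten or more of the steps. This step itself: 59.5 kcal/mol at B3LYP-D3(BJ)/def2-SVP against 62.1 kcal/mol at ωB97M-V/def2-TZVP, 2.6 kcal/mol apart; with the median added 60.5 kcal/mol, 1.6 kcal/mol apart: within the allowance. The 193 steps counted include this step.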